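`COC(=O)[C:5]#[N+:4][N-:2]C.N#C/[CH:1]=[CH:3]/C#N`

Which bonds have to be made and which broken, with C5-C1 and N2-C3 as the new ones, in `COC(=O)[C:5]#[N+:4][N-:2]C.N#C/[CH:1]=[CH:3]/C#N>>COC(=O)[C:5]1=[N:4][N:2](C)[C@H:3](C#N)[C@H:1]1C#N`?

The step drawn here, read from left to right, is a 1,3-dipolar cycloaddition of a nitrile imine to an alkene.

Let us take the bonds one at a time, starting from the two new ones. C5-C1 forms between the carbon end of the nitrile imine and one alkene carbon. N2-C3 forms between the nitrogen end of the nitrile imine and the other alkene carbon. No atom leaves either molecule, and what is gone on the product side is one bond each from two multiple bonds. C1-C3, the double bond of the alkene, drops to a single bond. C5-N4, a triple bond on the left, is drawn as a double bond on the right.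

On the left stand two molecules. The nitrile imine is a chain of C5, N4 and N2, with a formal positive charge on N4 and a formal negative charge on N2. The alkene bears one cyano group and one hydrogen on each of C1 and C3. On the right stands one neutral molecule, a ring of five atoms running C5, N4, N2, C3, C1. C5 carries a methyl ester group, and N2 carries a methyl group.

Reaction energies are differences between the separate, relaxed molecules of the two sides; electronic energies in the gas phase are used throughout; the two levels differ in how the energy is computed, not in the structures: the geometries are those of B3LYP-D3(BJ)/def2-SVP. The reaction energy of this step is -59.9 kcal/mol at B3LYP-D3(BJ)/def2-SVP, -52.7 kcal/mol at B3LYP-D3(BJ)/def2-TZVP, a shift of +7.2 kcal/mol. Over 323 counted steps of this class, shifts run from +5.8 kcal/mol to +9.1 kcal/mol in eight cases of ten, with a median of +6.8 kcal/mol; this step is among those counted and lies inside that span. With a further step of this class in hand, its reaction energy at B3LYP-D3(BJ)/def2-SVP plus 6.8 kcal/mol stands for the one at B3LYP-D3(BJ)/def2-TZVP, allowing 2.3 kcal/mol (how far that span reaches from its median); it is the shift's spread that the margin measures: how near either level comes to the true value is another matter. Applied to this step, the rule turns -59.9 kcal/mol into -53.1 kcal/mol (plus 6.8 kcal/mol); the calculation at B3LYP-D3(BJ)/def2-TZVP has -52.7 kcal/mol, 0.4 kcal/mol away, inside the margin. With the geometries unchanged, a better level, ωB97M-V/def2-TZVP, gives this step a reaction energy of -66.6 kcal/mol.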